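Which bonds have to be made and broken in `C[N+:1](=[CH2:3])[C-:8](C(F)(F)F)[C:6](C(F)F)=[O:2]>>C[N:1]1[CH2:3][O:2][C:6](C(F)F)=[C:8]1C(F)(F)F`, and what sits at the reacting atoms? The step drawn here, read from left to right, is a ring closure of an acyl azomethine ylide to a 4-oxazoline. C3-O2 is the one bond that forms, and it joins the methylene carbon C3 to the carbonyl oxygen O2. No bond is broken outright. N1-C3, drawn double in the reactant, drops to a single bond. C6-O2, the carbonyl bond, drops to a single bond. C8-C6, drawn single in the reactant, rises to a double bond. In the reactant, N1 carries a formal positive charge and a methyl group, and it is bonded to both C3 and C8. C8 carries a formal negative charge and a trifluoromethyl group. C6 is the carbonyl carbon and bears a difluoromethyl group. In the product, N1, C3, O2, C6 and C8 make up a five-membered ring, and the molecule is neutral. All barriers rest on electronic energies from B3LYP-D3(BJ)/def2-SVP; every barrier is taken from the reactant at its lowest located minimum; nothing was optimised in a solvent model: the gas-phase geometries are kept, and the energy in such a model is computed on them as they are. This step's barrier is 5.6 kcal/mol in the gas phase and 6.4 kcal/mol in a conductor-like polarizable continuum model of acetonitrile, and the shift is +0.8 kcal/mol. Among the steps counted for the class, 43 in all, the shifts centre on a median of +1.2 kcal/mol, with eight of ten inside +0.4 kcal/mol to +2.0 kcal/mol; this step belongs to those counted and lies within that span. As for a further step of this class, add 1.2 kcal/mol to its barrier in the gas phase to estimate the one in the conductor-like model of acetonitrile, plus or minus 0.8 kcal/mol, the farthest that the span runs from its median; no error of a continuum model is in that margin, only the spread of the shift; with 0.8 kcal/mol of margin on 1.2 kcal/mol, eight cases of ten share the sign of the shift, while its size runs from +0.4 kcal/mol to +2.0 kcal/mol. Worked through for this step, 5.6 kcal/mol plus 1.2 kcal/mol equals 6.8 kcal/mol, beside 6.4 kcal/mol computed in the conductor-like model of acetonitrile; the gap, 0.4 kcal/mol, lies inside the margin; without the 1.2 kcal/mol of the rule the gap is 0.8 kcal/mol.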